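In `O=[C:1]1C=C[CH:3]([OH:8])[O:4]1>>O=[C:1](/C=C\[CH:3]=[O:4])[OH:8]` the bonds to make and break are these: C1-O8 forms, C1-O4 breaks, C3-O8 breaks, and C3-O4 rises to a double bond. What is called its class here: steps of two public data sets, computed anew, whose bonds form, break and change in order between the same elements and in the same pattern as this one's. Note to self on the reactant: it is a five-membered lactone with a hydroxyl group on the ring carbon next to the ring oxygen. Going round the ring: C1, two unlabelled carbons, C3, O4, and back to C1. C1 is the carbonyl carbon of the lactone. It carries a doubly bonded oxygen with no label, the ring oxygen O4 and one of the unlabelled carbons. Those two unlabelled carbons share a double bond and bear one hydrogen each, and none of their bonds is on the list of changes. C3 has four different neighbours: a hydrogen, the hydroxyl oxygen O8, the ring oxygen O4 and an alkene carbon. The reactant is drawn with no configuration at C3. So each of the two outer carbons of this chain holds two oxygens already. O8 keeps its hydrogen on both sides of the arrow, and C3 keeps its hydrogen too. The product is an open chain with a cis double bond as drawn. C1 now bears O8 as a hydroxyl group beside its doubly bonded oxygen: a carboxylic acid. C3 now bears O4 as the oxygen of an aldehyde. At the saddle point the reacting atoms C1, O8, C3 and O4 form a ring of four atoms. Geometries from B3LYP-D3(BJ)/def2-SVP; on them electronic energies in the gas phase, barriers from the minimum at the reactant end of the path. The barrier of this step: 71.9 kcal/mol at M06-2X/def2-TZVP; 67.6 kcal/mol at ωB97M-V/def2-TZVP; the move, -4.3 kcal/mol. For that change the class's median is -3.6 kcal/mol over 112 steps computed alike; eight of ten lie between -5.0 kcal/mol and -2.8 kcal/mol; this step lies inside that span. In eight of ten or more of these steps the class's median, added to the barrier at M06-2X/def2-TZVP, gave the barrier at ωB97M-V/def2-TZVP to within 1.4 kcal/mol: on a next step of the class computed alike allow for that much. For this step the sum is 68.3 kcal/mol and the barrier at ωB97M-V/def2-TZVP 67.6 kcal/mol: 0.7 kcal/mol apart, within the allowance; without the median added the miss is 4.3 kcal/mol; this step is itself among the 112 steps counted.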